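`CO[C:6]1=[CH:8][CH:4]=[CH:5]C1.O=C[C:7](Br)=[CH2:3]`

When only the group on C6 changes, how high is the barrier for each member, and which other quantity changes along with it?

I write the reaction out for the methoxy member: `CO[C:6]1=[CH:8][CH:4]=[CH:5]C1.O=C[C:7](Br)=[CH2:3]>>CO[C@:6]12C[C@H:5]([CH:4]=[CH:8]1)[CH2:3][C@@:7]2(Br)C=O`. The diene is `CO[C:6]1=[CH:8][CH:4]=[CH:5]C1`, a five-membered ring. One ring carbon carries no label. It is a methylene carbon between C5 and C6. The alkene is `O=C[C:7](Br)=[CH2:3]`. C7 holds the bromine and the formyl group, and C3 is the methylene end.

Now I count bonds. Two bonds form: C6-C7 and C5-C3. The pairing is fixed by the labels. The diene end with the group meets the alkene carbon with the bromine, and the diene end with a hydrogen meets the methylene end. No bond breaks. C6-C8 drops to a single bond. C4-C5 drops to a single bond. C7-C3 drops to a single bond. C8-C4 rises to a double bond. The reacting atoms are C6, C8, C4, C5, C3 and C7, a ring of six atoms. The unlabelled methylene carbon becomes a bridge between C5 and C6. The formyl group stays as drawn, with none of its bonds on my list. In the product, C6 and C7 are neighbours, and each has four bonds to atoms other than hydrogen. All four members share this bond list.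

What differs? Only the group on C6. That carbon is itself a reacting atom, so the group sits directly on a diene end that takes up a new bond. The four diene partners are `COC1=CC=CC1` with the methoxy group, `CCC1=CC=CC1` with the ethyl group, `ClC1=CC=CC1` with the chloro group and `CC1=CC=CC1` with the methyl group. The alkene is one molecule throughout.

I sort the members by the atom bound to C6. In the methyl and ethyl members that atom is carbon, and the ethyl group adds one carbon on top of it. In the methoxy member that atom is oxygen, which carries a carbon of its own. In the chloro member it is chlorine, a single atom.

That leaves me three things to settle. How high is each barrier? Does the reaction energy change along with it? How far has each new bond come at the saddle point?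

I need energies now. What follows is electronic energy at ωB97M-V/def2-TZVP on geometries from B3LYP-D3(BJ)/def2-SVP in the gas phase wherever nothing else is named, with each barrier counted from the separated molecules. Each member's transition state is the exo one; the endo paths are not compared here.

For the climb to the saddle point, the four members line up in rising order of the barrier in electronic energy above the separated molecules at ωB97M-V/def2-TZVP//B3LYP-D3(BJ)/def2-SVP in the gas phase: the methoxy member, 7.8 kcal/mol; the methyl member, 9.0 kcal/mol, and the ethyl member, 9.1 kcal/mol, about the same; the chloro member, 11.3 kcal/mol. Across the series I note a range of 3.5 kcal/mol between the lowest and the highest value of the barrier in electronic energy above the separated molecules at ωB97M-V/def2-TZVP//B3LYP-D3(BJ)/def2-SVP in the gas phase in the series.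

One quantity at a time. Does the reaction energy change from member to member along with the barrier? Here I compare the separate diene and alkene with the bridged product, which for the methoxy member is `CO[C@]12C=C[C@H](C[C@@]1(Br)C=O)C2`. The four reactions line up in rising order of the reaction energy in electronic energy between the separate, relaxed molecules of the two sides at ωB97M-V/def2-TZVP//B3LYP-D3(BJ)/def2-SVP in the gas phase: the chloro member, -31.8 kcal/mol, and the methyl member, -31.6 kcal/mol, and the ethyl member, -31.5 kcal/mol, about the same; the methoxy member, -28.9 kcal/mol.

Now the saddle point itself. C6-C7 joins two carbons that each bear a group other than hydrogen. C5-C3 joins a ring carbon bearing a hydrogen to the methylene end. Which of the two has come further in each member? Bond orders are Wiberg bond orders in the IAO basis, at B3LYP-D3(BJ)/def2-SVP. The transition state is early in all four members.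

I go through the pairs one member at a time, and I begin with the methoxy member. The optimised structure has 2.87 Å for C6-C7 and 2.02 Å for C5-C3 at the transition state of the methoxy member. C6-C7 has covered 10% of the way to its product bond order, and C5-C3 has covered 48% of the way to its product bond order. At the transition state of the methoxy member, C5-C3 is further along than C6-C7.

Now the chloro member. C5-C3 at the transition state of the chloro member, 1.98 Å, is shorter than C6-C7, 2.80 Å. C6-C7 has covered 14% of the way to its product bond order at the transition state of the chloro member, and C5-C3 has covered 50% of the way to its product bond order.

That leaves the pair with carbon on C6. I take the methyl member. C6-C7 at the transition state of the methyl member, 2.87 Å, is longer than C5-C3, 1.99 Å. C6-C7 has covered 13% of the way to its product bond order at the transition state of the methyl member, and C5-C3 has covered 50% of the way to its product bond order.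

The ethyl member remains. Its optimised structure has 2.84 Å for C6-C7 and 1.99 Å for C5-C3 at the transition state of the ethyl member. C6-C7 has covered 14% of the way to its product bond order, and C5-C3 has covered 50% of the way to its product bond order.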